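The bonds to make and break carry their labels in `C=[C:8]([NH:1][NH:7]N)[CH3:5]>>[CH4:5].C=[C-:8]/[NH+:1]=[N:7]/N`: C5-H7 forms, while C5-C8 and N7-H7 break. A carbon-hydrogen bond forms, a carbon-carbon bond breaks, a hydrogen-nitrogen bond breaks and a nitrogen-nitrogen single bond becomes a double bond: this step and the other members of its class, steps that start from one molecule, taken from a public data set and computed anew, share this pattern of bonds. Membership goes by the changing bonds and by which of them share an atom, not by what else the molecule bears; the largest member has 10 non-hydrogen atoms. The reactant, `C=[C:8]([CH3:5])[NH:1][NH:7]N`, is one neutral molecule with an unbranched chain of three nitrogen atoms, N1, N7 and a terminal amino nitrogen, attached through N1 to an alkene carbon. C8 is that carbon: it bears a methylene end through its double bond, the methyl carbon C5, and N1. N1 carries one hydrogen besides its bonds to C8 and N7. N7 carries H7 and the terminal amino group besides its bond to N1. C5 and H7 stand at the two ends of the sequence C5, C8, N1, N7, H7, and at the saddle point these reacting atoms form a ring of five atoms. C5 and H7 leave joined as methane, `C`. In the other product, `C=[C-:8]/[NH+:1]=[N:7]/N`, N1-N7 rises to a double bond, N7 bears the terminal amino group and no hydrogen, N1 carries its hydrogen and a formal positive charge, and C8, with the methylene end and N1 as its remaining partners, carries a formal negative charge. Gas phase, electronic energies, barriers from the minimum at the reactant end of the path; the geometries come from B3LYP-D3(BJ)/def2-SVP. At B3LYP/def2-SVP this step's barrier is 87.0 kcal/mol, at B3LYP-D3(BJ)/def2-SVP 87.6 kcal/mol: a move by +0.6 kcal/mol. Its class, 57 steps computed alike, has a median of -0.4 kcal/mol for that change, with eight of ten from -0.9 kcal/mol to +0.3 kcal/mol: this step lies over the upper end of that span. The class's median move is small, -0.4 kcal/mol, so it is the allowance that counts; take the barrier at B3LYP/def2-SVP of a next step computed alike and add the median of its class; the barrier at B3LYP-D3(BJ)/def2-SVP should lie within 0.7 kcal/mol of that: of the steps counted, eight of ten or more bear that out. This step's own barriers, 87.0 kcal/mol at B3LYP/def2-SVP and 87.6 kcal/mol at B3LYP-D3(BJ)/def2-SVP, differ by 0.6 kcal/mol; the sum with the median, 86.6 kcal/mol, is 1.0 kcal/mol off, outside the allowance; on this step the median added makes the miss larger, not smaller. The 57 steps counted include this step.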